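How high is the barrier of the step `CC(C)(C)[N:5]=[N+:6]=[N-:8].C[C:3]#[CH:2]>>CC(C)(C)[n:5]1[n:6][n:8][c:3](C)[cH:2]1` at each level of theory applied to it?

Two bonds have to be made: N5-C2 and N8-C3. None has to be broken outright as drawn: N5, N6 and N8 stay linked in a chain, and C2 stays joined to C3. The bond between C2 and C3 is drawn triple in the alkyne and is part of a ring in the product. N5-N6 and N6-N8 are drawn as double bonds in the azide and are ring bonds in the product. N5 carries the tert-butyl group, C3 the methyl group and C2 a hydrogen. The new ring of the product holds five atoms: N5, N6, N8, C3 and C2.

As drawn, from left to right, this step is a 1,3-dipolar cycloaddition of an azide to an alkyne.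

The saddle point and the minima on both sides were optimised at B3LYP-D3(BJ)/def2-SVP in the gas phase; every other level here is a single point on those geometries. Two questions are open. How high does the saddle point stand at the geometry's own level, and what is the reaction energy of the step? What does each further level give on the same geometries, and how far does it stand from the geometry's own level?

Unless something else is named, an energy here is an electronic energy at B3LYP-D3(BJ)/def2-SVP in the gas phase and a barrier is counted from the separated molecules. For the saddle point, where the reacting atoms form a ring of five atoms, the calculation gives a barrier of 15.7 kcal/mol at B3LYP-D3(BJ)/def2-SVP in the gas phase, in electronic energy, above the separated molecules. The step as a whole comes with a reaction energy of -72.7 kcal/mol at B3LYP-D3(BJ)/def2-SVP in the gas phase, in electronic energy, between the separate, relaxed molecules of the two sides.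

The dispersion term comes first among the further levels. The single point that leaves it out has a barrier of 21.0 kcal/mol at B3LYP/def2-SVP//B3LYP-D3(BJ)/def2-SVP in the gas phase, in electronic energy, above the separated molecules. The whole step there comes with a reaction energy of -67.1 kcal/mol at B3LYP/def2-SVP//B3LYP-D3(BJ)/def2-SVP in the gas phase, in electronic energy, between the separate, relaxed molecules of the two sides. In the calculation, at B3LYP-D3(BJ)/def2-SVP, in electronic energy, the D3(BJ) dispersion term lowers the barrier, counted from the separated molecules, by 5.3 kcal/mol.

The next single point changes both the functional and the basis set. It arrives at a barrier of 18.5 kcal/mol at PBE0-D3(BJ)/def2-TZVP//B3LYP-D3(BJ)/def2-SVP in the gas phase, in electronic energy, above the separated molecules. Its figure for the whole step is a reaction energy of -75.8 kcal/mol at PBE0-D3(BJ)/def2-TZVP//B3LYP-D3(BJ)/def2-SVP in the gas phase, in electronic energy, between the separate, relaxed molecules of the two sides. Set against B3LYP-D3(BJ)/def2-SVP, PBE0-D3(BJ)/def2-TZVP//B3LYP-D3(BJ)/def2-SVP raises the barrier, counted from the separated molecules, by 2.8 kcal/mol; both barriers are in electronic energy in the gas phase.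

Last comes a third functional, taken with two basis sets: the one of the optimisation, then the one just used. The basis set of the optimisation yields a barrier of 19.5 kcal/mol at ωB97X-D/def2-SVP//B3LYP-D3(BJ)/def2-SVP in the gas phase, in electronic energy, above the separated molecules. For the whole step it yields a reaction energy of -79.9 kcal/mol at ωB97X-D/def2-SVP//B3LYP-D3(BJ)/def2-SVP in the gas phase, in electronic energy, between the separate, relaxed molecules of the two sides. Set against B3LYP-D3(BJ)/def2-SVP, ωB97X-D/def2-SVP//B3LYP-D3(BJ)/def2-SVP raises the barrier, counted from the separated molecules, by 3.8 kcal/mol; both barriers are in electronic energy in the gas phase.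

The other basis set yields a barrier of 23.1 kcal/mol at ωB97X-D/def2-TZVP//B3LYP-D3(BJ)/def2-SVP in the gas phase, in electronic energy, above the separated molecules. For the whole step it yields a reaction energy of -72.1 kcal/mol at ωB97X-D/def2-TZVP//B3LYP-D3(BJ)/def2-SVP in the gas phase, in electronic energy, between the separate, relaxed molecules of the two sides. Set against B3LYP-D3(BJ)/def2-SVP, ωB97X-D/def2-TZVP//B3LYP-D3(BJ)/def2-SVP raises the barrier, counted from the separated molecules, by 7.4 kcal/mol; both barriers are in electronic energy in the gas phase.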